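Groups first, in `CC[C:8](=[O:2])/[C:5](C(F)F)=[C:1](/C)[O:7][SiH:6](C)C>>CC/[C:8]([O:2][SiH:6](C)C)=[C:5](\C(F)F)[C:1](C)=[O:7]`: C8 carries an ethyl group and the carbonyl oxygen O2, C1 carries a methyl group and O7, and C5, the carbon between them, carries a difluoromethyl group. Silicon Si6 sits on O7 and bears one hydrogen and two methyl groups. On the right-hand side the same silyl group sits on O2, and C1 is now the carbonyl carbon. So the O2-Si6 bond forms and the O7-Si6 bond breaks. C8-C5 and C1-O7 each rise to a double bond, while O2-C8 and C5-C1 each drop to a single bond.

The step drawn here, read from left to right, is a 1,5-shift of a silyl group between the two oxygens of a silyl enol ether of a 1,3-dicarbonyl compound.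

The forecaster pictured silicon bridging O7 and O2 in a pentacoordinate arrangement. The forecaster reasoned that the strong forming bond would repay the cost of the breaking one. The forecaster thought the difluoromethyl group on C5 would draw electron density from the enolate-like saddle point and would push the barrier up a little. For the two ends, the forecaster reasoned that both sides would be nearly balanced, each with a tetrasubstituted alkene conjugated to a carbonyl. The forecaster expected a slight downhill tendency, since the ethyl group on the enol ether carbon should suit the alkene a little more.

Now the height of the saddle point. For everything below, the level is ωB97M-V/def2-TZVP//B3LYP-D3(BJ)/def2-SVP in the gas phase and the energies are given in electronic energy, unless something else is named; a barrier is counted from the reactant at its lowest located minimum. The calculation gives a 6.2 kcal/mol barrier in electronic energy above the reactant at its lowest located minimum at ωB97M-V/def2-TZVP//B3LYP-D3(BJ)/def2-SVP in the gas phase. The blind forecast of 18.0 kcal/mol for the barrier in electronic energy above the reactant at its lowest located minimum at ωB97M-V/def2-TZVP//B3LYP-D3(BJ)/def2-SVP in the gas phase lies 11.8 kcal/mol over the calculated value.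

Next, the kinds of energy, one at a time. Adding the vibrational ground state brings a 6.2 kcal/mol barrier in electronic energy with zero-point energy above the reactant at its lowest located minimum at ωB97M-V/def2-TZVP//B3LYP-D3(BJ)/def2-SVP in the gas phase. Thermal terms then give a 5.5 kcal/mol barrier in enthalpy above the reactant at its lowest located minimum at ωB97M-V/def2-TZVP//B3LYP-D3(BJ)/def2-SVP in the gas phase. With entropy terms included, the step has a 7.9 kcal/mol barrier in free energy (harmonic, 1 atm) above the reactant at its lowest located minimum at ωB97M-V/def2-TZVP//B3LYP-D3(BJ)/def2-SVP in the gas phase. The Grimme treatment of the soft vibrations yields a 7.2 kcal/mol barrier in free energy (low modes after Grimme, 1 atm) above the reactant at its lowest located minimum at ωB97M-V/def2-TZVP//B3LYP-D3(BJ)/def2-SVP in the gas phase.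

The standard state of a free energy for a dissolved species fixes the concentration that every species is referred to, in place of a reference pressure. On that footing the step has a 7.9 kcal/mol barrier in free energy (harmonic, 1 M) above the reactant at its lowest located minimum at ωB97M-V/def2-TZVP//B3LYP-D3(BJ)/def2-SVP in the gas phase. The Grimme variant stands at a 7.2 kcal/mol barrier in free energy (low modes after Grimme, 1 M) above the reactant at its lowest located minimum at ωB97M-V/def2-TZVP//B3LYP-D3(BJ)/def2-SVP in the gas phase.

Then the same geometries under other functionals and basis sets. The barrier in electronic energy above the reactant at its lowest located minimum in the gas phase, always with the saddle point and the minima on both sides as optimised at B3LYP-D3(BJ)/def2-SVP, comes to 5.7 kcal/mol at B3LYP-D3(BJ)/def2-SVP, 6.2 kcal/mol at B3LYP/6-31G(d), 8.6 kcal/mol at ωB97X-D/6-311+G(d,p) and 6.2 kcal/mol at ωB97M-V/def2-TZVP. Checking each against the starting point, going from B3LYP-D3(BJ)/def2-SVP to B3LYP/6-31G(d)//B3LYP-D3(BJ)/def2-SVP, in electronic energy in the gas phase, moves the barrier, counted from the reactant at its lowest located minimum, by 0.6 kcal/mol, which counts as about the same. Likewise, going from B3LYP-D3(BJ)/def2-SVP to ωB97X-D/6-311+G(d,p)//B3LYP-D3(BJ)/def2-SVP, in electronic energy in the gas phase, raises the barrier, counted from the reactant at its lowest located minimum, by 3.0 kcal/mol.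

Last, where the step leads. The path ends with a reaction energy of 0.3 kcal/mol in electronic energy between the minima at the two ends of the path at ωB97M-V/def2-TZVP//B3LYP-D3(BJ)/def2-SVP in the gas phase. The geometry's functional gives a reaction energy of 0.1 kcal/mol in electronic energy between the minima at the two ends of the path at B3LYP-D3(BJ)/def2-SVP in the gas phase. The step also has a reaction energy of -0.1 kcal/mol in electronic energy between the separate, relaxed molecules of the two sides at ωB97M-V/def2-TZVP//B3LYP-D3(BJ)/def2-SVP in the gas phase. The blind forecast of -1.0 kcal/mol for the reaction energy in electronic energy between the separate, relaxed molecules of the two sides at ωB97M-V/def2-TZVP//B3LYP-D3(BJ)/def2-SVP in the gas phase lies 0.9 kcal/mol under the calculated value and counts as a hit.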